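What exactly changes in this step, atom by atom, and what is each molecule on the two sides?

Let us begin with the drawing: `CC(=O)[N-:1][N+:3](C)=[CH2:2].O=[N+]([O-])[CH:9]=[CH2:6]>>CC(=O)[N:1]1[N:3](C)[CH2:2][CH2:6][C@H:9]1[N+](=O)[O-]`. The step drawn here, read from left to right, is a 1,3-dipolar cycloaddition of an azomethine imine to an alkene.

Start with the groups on the left. In the dipole, N1 carries the negative formal charge and an acetyl group, and its neighbour N3 carries the positive formal charge and a methyl group. N3 is joined by a double bond to C2, a methylene end with no other substituent. The second molecule is nitroethene: C9 bears the nitro group and one hydrogen, and a double bond joins it to C6, the other methylene end. On the right stands one neutral molecule containing a saturated ring of five atoms, two nitrogen and three carbon. Its ring runs N1, N3, C2, C6, C9 and back to N1. Two new bonds appear: C2-C6 forms between the two methylene ends, and N1-C9 forms between the acetyl-bearing nitrogen and the nitro-bearing carbon. No bond is lost outright; C2-N3 drops to a single bond, and C6-C9 drops to a single bond. The formal charges of the dipole are gone from N1 and N3. C9 is a stereocentre in the product, drawn as one configuration, with the nitro group, its hydrogen, N1 and C6 around it.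

Reaction energies are differences between the separate, relaxed molecules of the two sides; one set of geometries, optimised at B3LYP-D3(BJ)/def2-SVP, serves both levels; all energies are electronic energies in the gas phase. At B3LYP/def2-SVP this step's reaction energy is -42.0 kcal/mol; at B3LYP-D3(BJ)/def2-SVP it is -50.7 kcal/mol; that is a shift of -8.7 kcal/mol. Within the class, over 238 counted steps, the shift has its median at -8.8 kcal/mol; -10.7 kcal/mol to -7.3 kcal/mol holds eight of ten; among those counted, this step lies inside that span. For a further step of this class, the estimate of the reaction energy at B3LYP-D3(BJ)/def2-SVP is the value at B3LYP/def2-SVP less 8.8 kcal/mol; 1.9 kcal/mol is the margin (how far that span reaches from its median); such a margin covers the move from one level to the other and says nothing of the error left at the second. On this step: -42.0 kcal/mol less 8.8 kcal/mol gives -50.8 kcal/mol; at B3LYP-D3(BJ)/def2-SVP the calculation gives -50.7 kcal/mol, a gap of 0.1 kcal/mol, inside the margin.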